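Two bonds change in `C[N+:6]1([CH3:3])C[CH-:5]1>>C[N:6]1C[C@@H:5]1[CH3:3]`: C3-N6 breaks and C3-C5 forms. Nothing else in the drawing is rearranged.

What sits on the reacting atoms? In the reactant `C[N+:6]1([CH3:3])C[CH-:5]1`, N6 is a ring nitrogen with a formal positive charge and two methyl groups, one of which is C3. C5 is the ring carbon next to N6 and bears the formal negative charge. In the product `C[N:6]1C[C@@H:5]1[CH3:3]`, the methyl carbon C3 is bonded to C5, and N6 is a neutral ring nitrogen with one methyl group. C5 and N6 are bonded to each other on both sides, so the reacting atoms C3, N6 and C5 make a ring of three at the saddle point.

How long are the two changing bonds there, how much of its change has each made, and where do the formal charges go?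

The data set of Grambow, Pattanaik and Green gives the saddle point and the energies at B97-D3/def2-mSVP: electronic energies in the gas phase, each side as the set optimised it. Ours, at B3LYP-D3(BJ)/def2-SVP on the set's geometries, are the bond orders (Wiberg, IAO basis), the IAO charges and any energy named at that level. The set checked that the motion of the imaginary mode fits the bonds that change, and it reports no path followed down from the saddle point. In the set the step runs the other way round, from the side told here as the product; the barrier at the set's level is counted from the set's own energies of the saddle point and of the side told here as the reactant.

For the distances, the optimised saddle point shows 1.80 Å for C3-N6 and 2.03 Å for C3-C5 at the transition state. For reference, the breaking bond is C3-N6 measuring 1.47 Å in the reactant, and the forming bond is C3-C5 measuring 1.51 Å in the product.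

How much bonding does each contact hold? The bond orders show C3-N6 with a bond order of 0.58 at the transition state and C3-C5 with a bond order of 0.42. As shares of the whole change: C3-N6 stands at 41% of its change in bond order, and C3-C5 stands at 39% of its change in bond order.

Which side does the saddle point look like? On that question, this is a central transition state.

What happens to the charge drawn on the carbanion carbon? The calculation finds -0.48 e on C5 in the reactant and -0.30 e on C5 at the transition state. For the nitrogen the charges are 0.03 e on N6 in the reactant and -0.18 e on N6 at the transition state.

How high is the climb? The methyl shift has a barrier above the reactant that comes to 46.0 kcal/mol.

How do the two sides compare? The set's energies give a reaction energy that comes to -55.3 kcal/mol.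

And the way back? It faces a reverse barrier above the product that comes to 101.2 kcal/mol.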